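`CC(=O)c1ccc(/[CH:1]=[CH:2]/[CH2:9][B:6](Cl)Cl)cc1>>CC(=O)c1ccc([C@H:1]([CH:2]=[CH2:9])[B:6](Cl)Cl)cc1`

`C[Si](C)(C)/[CH:1]=[CH:2]/[CH2:9][B:6](Cl)Cl>>C[Si](C)(C)[C@H:1]([CH:2]=[CH2:9])[B:6](Cl)Cl`

Read from left to right, both reactions drawn here are of one class: each is a 1,3-borotropic shift of an allylboron compound.

One group on C1 is the single change between the two structures: a 4-acetylphenyl ring in the 4-acetylphenyl member, a trimethylsilyl group in the trimethylsilyl member. The rest of the starting material is common to both. Each is an allylboron compound built on the three-carbon chain C1, C2 and C9. The double bond is drawn between C1 and C2, and C9 is a methylene carbon bearing boron, B6, which holds two chlorine atoms.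

Both reactions make and break the same bonds. A new bond forms between B6 and C1, and the B6-C9 bond breaks. The C2-C1 double bond drops to a single bond, and C9-C2 rises to a double bond.

The changed group sits directly on C1, the atom that takes up the new bond to boron. In the 4-acetylphenyl member a ring carbon is bonded to C1, and the acetyl group stands on the ring carbon opposite. In the trimethylsilyl member a silicon atom is bonded to C1 and bears three methyl groups. This group keeps its bond to C1 in the drawn product.

Each product has a vinyl group made up of C2 and C9, with C9 as its methylene end. C1 is now a stereocentre carrying one hydrogen, the vinyl group, the changed group and the dichloroboryl group.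

The level and the medium stay the same throughout: B3LYP-D3(BJ)/def2-SVP, in the gas phase; the geometries come from B3LYP-D3(BJ)/def2-SVP for both kinds of energy, the harmonic frequencies from the same level; for either member a barrier is the height above the reactant at its lowest located minimum; two barriers that lie 1.0 kcal/mol or less apart count as too close to call; the zero-point-corrected energy is the electronic energy plus the zero-point energy of the harmonic vibrations.

The 4-acetylphenyl member comes to a barrier of 26.1 kcal/mol in electronic energy, the trimethylsilyl member to one of 21.2 kcal/mol; between the two lies a gap of 4.9 kcal/mol, the trimethylsilyl member being the lower.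

The 4-acetylphenyl member's barrier stands at 25.7 kcal/mol and the trimethylsilyl member's at 21.0 kcal/mol in the zero-point-corrected energy: the two lie 4.7 kcal/mol apart, and the trimethylsilyl member has the lower barrier.

From electronic energy to the zero-point-corrected energy the 4-acetylphenyl member's barrier moves by -0.4 kcal/mol and the trimethylsilyl member's by -0.2 kcal/mol; the gap, the trimethylsilyl member's barrier less the 4-acetylphenyl member's, goes from -4.9 kcal/mol to -4.7 kcal/mol: a move of 0.2 kcal/mol.

Among 90 counted pairs that 91 reactions of the class form, a single barrier moves by a median of 0.7 kcal/mol, the gap of a pair by a median of 0.2 kcal/mol, signs left aside; eight of ten gaps keep within 0.4 kcal/mol; where the gap is called in electronic energy, in 56 pairs, the order holds in the zero-point-corrected energy in 54, turns in none and is too close to call in 2; this pair is one of those counted.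

When a further pair of the class is taken up, the estimate of the gap in the zero-point-corrected energy is the gap in electronic energy, to within 0.4 kcal/mol in eight cases of ten; a barrier by itself moves by 0.7 kcal/mol in the median, at least twice as far as a gap (0.2 kcal/mol); none of these numbers says how accurate the harmonic treatment is.

Here the gap moves by 0.2 kcal/mol and so lies within the 0.4 kcal/mol that eight of ten keep; the order of the two holds, with the trimethylsilyl member the lower in electronic energy as in the zero-point-corrected energy.

How often such an estimate holds was counted on some computed cases of the class; for further cases it may hold less often.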